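Groups first, straight off the drawing of `N#Cc1ccc(/[CH:2]=[CH:9]\[O:8][CH2:1][C:6]#[CH:3])cc1>>N#Cc1ccc([C@H:2]([CH:3]=[C:6]=[CH2:1])[CH:9]=[O:8])cc1`. As drawn, from left to right, this step is a propargyl Claisen-type [3,3]-sigmatropic rearrangement to an allene.

The reactant is one open chain with a benzene ring at one end. That ring has two substituents, para to each other: the cyano group and the alkene carbon C2. C2 carries the benzene ring, one hydrogen and its double bond to C9. C9 carries one hydrogen and the ether oxygen O8, and the benzene ring and O8 are drawn cis across C2-C9. O8 links on to the methylene carbon C1. C1 is bonded to C6, an alkyne carbon with no hydrogen, and C6 is triple-bonded to C3, the terminal alkyne carbon, which carries one hydrogen. The reacting atoms therefore run C2, C9, O8, C1, C6, C3 along the chain, and the two ends of that run, C2 and C3, are unbonded in the reactant. At the saddle point these six reacting atoms form a ring. The cyano group and the benzene ring are drawn the same on both sides. Nothing is added or lost: reactant and product are isomers.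

One bond forms: C2-C3, a new carbon-carbon bond between the ends of the run. One bond breaks: O8-C1, the link between the oxygen and the methylene carbon, is lost. The other four bonds keep their atoms and differ in order as drawn. C9-O8 rises to a double bond. C2-C9 drops to a single bond. C1-C6 rises to a double bond. C6-C3, triple in the reactant, drops to a double bond.

New in the product are an aldehyde and an allene, both attached to C2. C2 is now a stereocentre, bearing the benzene ring, one hydrogen, the aldehyde carbon C9 and the allene carbon C3, and the allene ends in the methylene carbon C1.

Both barriers count from the reactant at its lowest located minimum, at B3LYP-D3(BJ)/def2-SVP, with geometries and harmonic frequencies of that level, as an ideal gas at 298.15 K and 1 atm; in this class one molecule passes through the saddle point. A Gibbs free energy of activation adds to the electronic barrier the changes in zero-point energy, thermal enthalpy and, times minus the temperature, entropy. This reaction's barrier: 28.2 kcal/mol in electronic energy, 28.0 kcal/mol in free energy; the correction is -0.2 kcal/mol. In the 177 reactions counted for this class the median correction is -0.6 kcal/mol, four in five from -1.4 kcal/mol to +0.5 kcal/mol; here it lies inside that range. What to try on a further reaction of the class: take off 0.6 kcal/mol, allow a margin of 1.1 kcal/mol; at least four cases in five stayed inside that. What the median correction gives here, 27.6 kcal/mol, misses the computed 28.0 kcal/mol by 0.4 kcal/mol: inside the margin.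

How often such an estimate holds was counted on some computed cases of the class; for further cases it may hold less often.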